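`Br[C:2]#[N+:7][O-:5].c1coc([CH:3]=[O:9])n1`

Bromine stands on C2 of the nitrile oxide, and a hydrogen and an oxazole ring stand on C3, the carbonyl carbon of the aldehyde: `Br[C:2]#[N+:7][O-:5].c1coc([CH:3]=[O:9])n1>>Br[C:2]1=[N:7][O:5][C@H:3](c2ncco2)[O:9]1`. The step drawn here, read from left to right, is a 1,3-dipolar cycloaddition of a nitrile oxide to a carbonyl group. In the nitrile oxide, C2 is joined to N7 by a triple bond, and N7, with its formal positive charge, bears O5, with its formal negative charge. The oxazole ring is attached to C3 through its carbon between the ring oxygen and the ring nitrogen. Two bonds form: C2-O9 joins the carbon of the nitrile oxide to the carbonyl oxygen, and O5-C3 joins the oxygen of the nitrile oxide to the carbonyl carbon. C2-N7 is drawn as a double bond in the product, and O9-C3 drops to a single bond. The product carries no formal charges and contains a five-membered ring of C2, N7, O5, C3 and O9. C3 is a stereocentre in the product, drawn as one configuration, with O5, O9, hydrogen and the oxazole ring as its four substituents. A barrier is counted from the separated molecules; the level is B3LYP-D3(BJ)/def2-SVP throughout, and the kind of energy is electronic; every structure stays as optimised in the gas phase; a solvent model changes the energy alone. In the gas phase this step's barrier is 8.7 kcal/mol; in a conductor-like polarizable continuum model of acetonitrile it is 11.3 kcal/mol: a change of +2.6 kcal/mol. Taking the 72 counted steps of the class together, a median shift of +2.8 kcal/mol is found, and a span of +2.3 kcal/mol to +3.5 kcal/mol for eight of ten; this step is one of the counted; it lies within that span. Turning to a further step of this class, the class's rule gives that step's barrier in the conductor-like model of acetonitrile as the one in the gas phase plus 2.8 kcal/mol, in most cases within 0.7 kcal/mol (so far does the span reach from its median); the margin is on the shift alone, not on how true the continuum model is. Worked through for this step, 8.7 kcal/mol plus 2.8 kcal/mol equals 11.5 kcal/mol; in the conductor-like model of acetonitrile the calculation finds 11.3 kcal/mol; the gap, 0.2 kcal/mol, lies inside the margin; without the 2.8 kcal/mol of the rule the gap is 2.6 kcal/mol.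

How often such an estimate holds was counted on some computed cases of the class; for further cases it may hold less often.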